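I start with the ring of five reacting atoms, and I read it off the reaction as drawn: `CC(C)(C)[N+:9](=[CH2:8])[O-:3].COC(=O)[CH:4]=[CH2:7]>>COC(=O)[C@@H:4]1[O:3][N:9](C(C)(C)C)[CH2:8][CH2:7]1`. C8, N9 and O3 come from `[CH2:8]=[N+:9]([O-:3])C(C)(C)C`. C7 and C4 come from `[CH2:7]=[CH:4]C(=O)OC`. N9 carries the tert-butyl group and a formal positive charge. O3 carries a formal negative charge. C4 carries the methoxycarbonyl group. As drawn, from left to right, this step is a 1,3-dipolar cycloaddition of a nitrone to an alkene. Two bonds form: C8-C7 and O3-C4. C8-N9 drops to a single bond. C7-C4 drops to a single bond. The product is `COC(=O)[C@H]1CCN(C(C)(C)C)O1`. The transition state is endo, with the ester carbonyl group s-cis to the reacting C7-C4 double bond.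

Now I ask what the barrier of this one saddle point is. Which kind of energy do I quote? From which zero do I count? I fix a convention before I touch a number: here the level is ωB97M-V/def2-TZVP//B3LYP-D3(BJ)/def2-SVP in the gas phase, energies are told in electronic energy and a barrier is measured from the separated molecules, save where something else is named.

I begin with the bare electronic energy. The saddle point stands at a barrier of 8.2 kcal/mol at ωB97M-V/def2-TZVP//B3LYP-D3(BJ)/def2-SVP in the gas phase, in electronic energy, above the separated molecules.

Now I add the vibrational terms, one kind at a time. Zero-point energy brings me to a barrier of 9.9 kcal/mol at ωB97M-V/def2-TZVP//B3LYP-D3(BJ)/def2-SVP in the gas phase, in electronic energy with zero-point energy, above the separated molecules. Enthalpy is my next stop, with a barrier of 9.3 kcal/mol at ωB97M-V/def2-TZVP//B3LYP-D3(BJ)/def2-SVP in the gas phase, in enthalpy, above the separated molecules. Free energy comes after that, and I note a barrier of 23.5 kcal/mol at ωB97M-V/def2-TZVP//B3LYP-D3(BJ)/def2-SVP in the gas phase, in free energy (harmonic, 1 atm), above the separated molecules. I change the treatment of the low modes and note a barrier of 23.9 kcal/mol at ωB97M-V/def2-TZVP//B3LYP-D3(BJ)/def2-SVP in the gas phase, in free energy (low modes after Grimme, 1 atm), above the separated molecules.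

One choice remains in this line. The standard state of a free energy for dissolved species is the fixed reference concentration at which every species is taken. I switch to it and write down a barrier of 21.6 kcal/mol at ωB97M-V/def2-TZVP//B3LYP-D3(BJ)/def2-SVP in the gas phase, in free energy (harmonic, 1 M), above the separated molecules. With the low modes treated after Grimme, I write down a barrier of 22.0 kcal/mol at ωB97M-V/def2-TZVP//B3LYP-D3(BJ)/def2-SVP in the gas phase, in free energy (low modes after Grimme, 1 M), above the separated molecules.

Now I move the zero. The two partners can meet in a complex, and that minimum is a starting point of its own. The saddle point now stands at a barrier of 13.8 kcal/mol at ωB97M-V/def2-TZVP//B3LYP-D3(BJ)/def2-SVP in the gas phase, in electronic energy, above the complex of the two partners. Free energy shows a barrier of 16.4 kcal/mol at ωB97M-V/def2-TZVP//B3LYP-D3(BJ)/def2-SVP in the gas phase, in free energy (harmonic, 1 M), above the complex of the two partners.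

How far apart do the two zeros lie? Counted from the complex of the two partners the barrier in electronic energy at B3LYP-D3(BJ)/def2-SVP in the gas phase is 9.0 kcal/mol higher than counted from the separated molecules. One caution: in a basis of this size each partner borrows the other's basis functions once the two are close, which lowers the complex and the transition state by a few kcal/mol against the separated molecules (basis-set superposition).

I turn to the far end of the path, where the ring stands closed.

The step ends with a -17.6 kcal/mol reaction energy at B3LYP-D3(BJ)/def2-SVP in the gas phase, in electronic energy, between the minima at the two ends of the path.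

The calculation closes on a -23.9 kcal/mol reaction energy at ωB97M-V/def2-TZVP//B3LYP-D3(BJ)/def2-SVP in the gas phase, in electronic energy, between the minima at the two ends of the path.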